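In `Br[C:8]#[N+:2][O-:6].FC(F)(F)/[N:3]=[CH:9]/c1ccccc1>>FC(F)(F)[N:3]1[C:8](Br)=[N:2][O:6][C@H:9]1c1ccccc1`, a bromine atom sits on C8, the carbon end of the nitrile oxide, while the imine has a trifluoromethyl group on N3 and a phenyl group and a hydrogen atom on C9. As drawn, from left to right, this step is a 1,3-dipolar cycloaddition of a nitrile oxide to an imine. The bromine-bearing reactant is an open chain of four heavy atoms, running from bromine through C8 and N2 to O6. C8-N2 is drawn as a triple bond, N2 bears a formal positive charge and O6 a formal negative charge, and the molecule as a whole is neutral. C8 is bonded to bromine and N2 alone, and O6 is bonded to N2 alone. The second reactant has a double bond between N3 and C9. As drawn, the trifluoromethyl group and the phenyl group stand on opposite sides of that double bond. The trifluoromethyl carbon is bonded directly to N3, and one carbon of the phenyl ring is bonded directly to C9. Two bonds must form: C8-N3 joins the carbon end of the chain to the imine nitrogen, and O6-C9 joins the oxygen end of the chain to the imine carbon. At the saddle point, the reacting atoms C8, N2, O6, C9 and N3 form a ring of five atoms. C8-N2 is drawn as a double bond in the product, and N3-C9 drops to a single bond. New in the product is a five-membered ring that carries no formal charges: C8 keeps its bromine, N3 keeps its trifluoromethyl group, and C9 keeps its phenyl group and hydrogen atom as a stereocentre of one drawn configuration. Electronic energies in the gas phase, barriers from the separated molecules; both levels on geometries from B3LYP-D3(BJ)/def2-SVP. This step's barrier is 14.3 kcal/mol at B3LYP/def2-SVP and 5.6 kcal/mol at B3LYP-D3(BJ)/def2-SVP: it moves by -8.7 kcal/mol. That move has a median of -7.9 kcal/mol in its class (57 steps computed alike) and runs from -9.2 kcal/mol to -5.7 kcal/mol in eight of ten: this step lies inside that span. In eight of ten or more of these steps the class's median, added to the barrier at B3LYP/def2-SVP, gave the barrier at B3LYP-D3(BJ)/def2-SVP to within 2.2 kcal/mol: on a next step of the class computed alike allow for that much. For this step too the sum came within the allowance: 6.4 kcal/mol, 0.8 kcal/mol from its barrier at B3LYP-D3(BJ)/def2-SVP; without the median added the miss is 8.7 kcal/mol; this step is itself among the 57 steps counted.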